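`CCC[C:1]1=[C:8](C(F)(F)F)[CH2:9][O:5][C:4](=O)[CH2:6]1`

What exactly is on the table here, and what has to be known about it? At the reactant end of the path lies one neutral molecule, and all that can be trusted so far is its drawn structure. It is a six-membered ring with one oxygen atom in it. Walking round from C1: C1 carries a propyl group and is doubly bonded to C8; C8 carries the trifluoromethyl group and is joined to the methylene carbon C9; C9 is joined to the ring oxygen O5; O5 is joined to C4, which carries a carbonyl oxygen; C4 is joined to the methylene carbon C6; and C6 links back to C1. The reaction as drawn is `CCC[C:1]1=[C:8](C(F)(F)F)[CH2:9][O:5][C:4](=O)[CH2:6]1>>CCC[C:1]([C:8](C(F)(F)F)=[CH2:9])=[CH2:6].O=[C:4]=[O:5]`. As drawn, from left to right, this step is a retro-hetero-Diels-Alder loss of carbon dioxide from a 3,6-dihydro-2-pyranone to a diene.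

Setting the two sides against each other shows which bonds are involved. Two bonds break: C6-C4 and C9-O5. C6-C1 rises to a double bond, and so does C8-C9. O5-C4 rises to a double bond as well. C1-C8 drops to a single bond. That makes six bonds under one drawn arrow, and the drawing leaves the rest open. Where along the path does the transition state lie? Does the path pause anywhere on the way? Do C9-O5 and C6-C4 change together, or one after the other? And how high is the barrier?

A sceptic wants the terms fixed ahead of any number: barriers are counted from the minimum at the reactant end of the path; unless something else is named they are given in electronic energy, in the gas phase, at B3LYP-D3(BJ)/def2-SVP. The charges are IAO charges and the bond orders are of Wiberg's kind, in the IAO basis.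

On the climb, the two bonds to watch are the breaking ones, C9-O5 in the ring and C6-C4 next to the carbonyl carbon. At 23% of the stretch of the path in which the bonds change the electronic energy at B3LYP-D3(BJ)/def2-SVP in the gas phase is 27.3 kcal/mol above the minimum at the reactant end of the path, with C6-C4 at 1.58 Å (bond order 0.88), C9-O5 at 1.86 Å (0.69).

Next comes the top of the climb, and the question of where it stands in the stretch. The transition state comes at 51% of the stretch of the path in which the bonds change. Judged by how far the bond changes have come, the transition state is central. The same two bonds are the thing to inspect at this saddle point. At 51% of the stretch of the path in which the bonds change the electronic energy at B3LYP-D3(BJ)/def2-SVP in the gas phase is 39.2 kcal/mol above the minimum at the reactant end of the path, with C6-C4 at 1.79 Å (bond order 0.59), C9-O5 at 2.15 Å (0.29). At 51% of that stretch the path is not yet at its end: the energy there lies 39.8 kcal/mol above the minimum at the product end of the path. The step has a reaction energy in electronic energy between the minima at the two ends of the path at B3LYP-D3(BJ)/def2-SVP in the gas phase that comes to -0.6 kcal/mol.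

What height has to be crossed from the reactant end? The calculation puts the crossing at a barrier of 39.2 kcal/mol in electronic energy above the minimum at the reactant end of the path at B3LYP-D3(BJ)/def2-SVP in the gas phase. Right beside it stands a barrier of 43.9 kcal/mol in electronic energy above the minimum at the reactant end of the path at ωB97M-V/def2-TZVP//B3LYP-D3(BJ)/def2-SVP in the gas phase.

Does the path pause anywhere between its two ends? The path runs in one stage.

One question is still open, and it concerns the two breaking bonds: which of them goes, and in what sequence? At the transition state, C6-C4 is less advanced than C9-O5. Along the path C9-O5 changes before C6-C4. The stretch itself gives the place of each change: C9-O5 is half changed at 40% of the stretch of the path in which the bonds change, and C6-C4 is half changed at 58% of that stretch.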